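Two carbonyl carbons sit side by side in this molecule, one bearing a nitrogen with a methyl group and a hydroxyl group, the other a nitrogen with a methyl group and a hydrogen: `CN(O)[C:3](=O)[C:7](=[O:4])[NH:5]C>>[O+:4]#[C-:7].CN(O)[C:3](=O)[NH:5]C`. In this step a carbon-nitrogen bond forms, a carbon-carbon bond breaks, a carbon-nitrogen bond breaks and a carbon-oxygen double bond becomes a triple bond; the steps of its class, steps that start from one molecule, taken from a public data set and computed anew, all share this pattern of bonds between the same elements. For the class it counts which bonds change and which of them share an atom, nothing else in the molecule; no member has more than 10 non-hydrogen atoms.

The reactant is a diamide of oxalic acid, and C3-C7 is the bond that joins its two amide groups. C3 carries a carbonyl oxygen and the nitrogen with the hydroxyl group. C7 carries O4 as its carbonyl oxygen and also N5, which holds one hydrogen and one methyl group. N5 and C3 are unbonded in the reactant, with C7 between them. N5-C3 forms, while C3-C7 and N5-C7 break, all in the same step. C7 then has O4 as its only neighbour. C7-O4 rises to a triple bond in carbon monoxide, drawn with a negative charge on C7 and a positive charge on O4. At the saddle point N5, C3 and C7 form a ring of three atoms, with O4 outside it. The other product is a urea: its new bond is N5-C3, and C3 now bears two nitrogens and its carbonyl oxygen.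

The two barriers told here count from the minimum at the reactant end of the path; in this class one molecule passes through the saddle point; all at B3LYP-D3(BJ)/def2-SVP in the gas phase, the geometries and harmonic frequencies too. A barrier with zero-point energy is the electronic barrier plus the change in the energy that vibrations retain at absolute zero. This step has an electronic barrier of 83.5 kcal/mol; with zero-point energy it stands at 80.1 kcal/mol: a correction of -3.4 kcal/mol. 61 of this class's steps give a median correction of -3.0 kcal/mol; their middle four fifths span -3.6 kcal/mol to -2.3 kcal/mol; the step told here lies inside that range. A margin of 0.7 kcal/mol around the electronic barrier less 3.0 kcal/mol took in at least four in five of these steps: keep it for a further step. Here: 80.5 kcal/mol with the median correction, 80.1 kcal/mol by the calculation: 0.4 kcal/mol apart, inside the margin.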